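`CO/[C:2]([CH3:4])=[CH:5]/[C:7](C)=[O:6]>>CO[C:2](=[CH2:4])/[CH:5]=[C:7](/C)[OH:6]`

`C[C:7](=[O:6])/[CH:5]=[C:2](/C1OCCO1)[CH3:4]>>C/[C:7]([OH:6])=[CH:5]/[C:2](C1OCCO1)=[CH2:4]`

The two reactions drawn here belong to one class: read from left to right, each is a [1,5] sigmatropic shift of hydrogen from a methyl group, cis to the carbonyl group, to the oxygen of an enone or enal, giving a dienol.

The two structures differ at one place: C2 carries a methoxy group in the methoxy member and a 1,3-dioxolan-2-yl group in the 1,3-dioxolan-2-yl member. The 1,3-dioxolan-2-yl group is a five-membered ring with two oxygens, joined to the chain through the ring carbon that stands between them. The rest of the two molecules is the same: a methyl ketone whose carbonyl carbon C7 carries O6, with C7 bonded to the alkene carbon C5, and C5 double-bonded to C2. C2 also holds the methyl carbon C4, which brings the migrating hydrogen H4. In both reactions one bond breaks, H4-C4, and one forms, H4-O6. Along the chain the double bonds shift: C4-C2 rises to a double bond, C2-C5 drops to a single bond, C5-C7 rises to a double bond and C7-O6 drops to a single bond. The changed group stays on C2 throughout. C2 keeps its three neighbours and stands next to C4, the carbon that gives up H4. Each product is a dienol: C4 ends as a terminal methylene on C2, and C7 ends with its methyl group and the hydroxyl oxygen O6.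

Each structure is optimised at B3LYP-D3(BJ)/def2-SVP, and the harmonic frequencies are computed on it at the same level; the barriers are given at B3LYP-D3(BJ)/def2-SVP, in the gas phase, all of them; which barrier is the lower is said only for gaps over 1.0 kcal/mol; the zero of both barriers is the reactant at its lowest located minimum; 298.15 K and 1 atm, ideal gas, are the conditions of the free energies.

In electronic energy the calculation gives 27.3 kcal/mol for the methoxy member and 28.7 kcal/mol for the 1,3-dioxolan-2-yl member; the methoxy member's is the lower by 1.4 kcal/mol.

In free energy the barrier is 25.9 kcal/mol for the methoxy member and 27.0 kcal/mol for the 1,3-dioxolan-2-yl member, a gap of 1.1 kcal/mol with the methoxy member as the lower.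

The change from electronic energy to free energy moves the methoxy member's barrier by -1.4 kcal/mol and the 1,3-dioxolan-2-yl member's by -1.7 kcal/mol; taken as the 1,3-dioxolan-2-yl member's barrier less the methoxy member's, the gap is +1.4 kcal/mol in electronic energy and +1.1 kcal/mol in free energy, a move of 0.3 kcal/mol.

With 75 pairs of 67 reactions of this class counted, the same change of the kind of energy moves a barrier by 1.5 kcal/mol in the median and a pair's gap by 0.3 kcal/mol, sizes without sign; eight of ten gaps move by 0.6 kcal/mol or less; of the 28 pairs whose gap is called in electronic energy, the order in free energy is the same in 22, the reverse in none and too close to call in 6; this pair is one of those counted.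

Turning to a further pair of the class, the gap in free energy is usually found within 0.6 kcal/mol of the gap in electronic energy; against a gap's 0.3 kcal/mol, a barrier's own median move is 1.5 kcal/mol: twice as much or more; these numbers are on the change of the kind of energy alone, not on how true the harmonic treatment is.

This pair's own move of the gap, 0.3 kcal/mol, lies within the 0.6 kcal/mol that covers eight cases of ten; the pair's order holds: the methoxy member has the lower barrier in electronic energy and in free energy.

How often such an estimate holds was counted on some computed cases of the class; for further cases it may hold less often.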